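`C[C:4]1=[C:8](c2ccccc2)[C@:2]2(Cl)[C:1](=O)[O:6][C@H:10]1[CH:3]=[CH:9]2>>O=[C:1]=[O:6].C[c:4]1[cH:10][cH:3][cH:9][c:2](Cl)[c:8]1-c1ccccc1`

`C[C:4]1=[C:8](C(F)(F)F)[C@@:2]2(Cl)[C:1](=O)[O:6][C@@H:10]1[CH:3]=[CH:9]2>>O=[C:1]=[O:6].C[c:4]1[cH:10][cH:3][cH:9][c:2](Cl)[c:8]1C(F)(F)F`

Each of the two reactions drawn here, read from left to right, is a retro-Diels-Alder loss of carbon dioxide from the bicyclic adduct of a 2-pyrone and an alkyne.

The phenyl member carries a phenyl ring on C8, the trifluoromethyl member a trifluoromethyl group on that atom, and that is the one change between the two structures. Skeleton, for both: two bridgehead carbons, C2 and C10, are linked by three bridges. One bridge is C8 and C4 with a double bond between them, one is C9 and C3 with a second double bond, and one is the lactone bridge of C1 and O6, where C1 also holds the carbonyl oxygen. C2 bears chlorine, C4 a methyl group, and C10, C3 and C9 one hydrogen each.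

Two bonds break, C2-C1 and C10-O6, one at each bridgehead. No bond is drawn between atoms that were apart in the reactant. C1 and O6 leave as one unit, O6-C1 rises to a double bond, and with the carbonyl oxygen this unit is carbon dioxide, the first product of both reactions. The six carbons C2, C8, C4, C10, C3 and C9 stay in their ring, which is drawn as a benzene ring in the second product, with chlorine and methyl flanking the changed group. That makes a chloro-methyl biphenyl for the phenyl member and a chloro-methyl benzene with its trifluoromethyl group for the trifluoromethyl member. C8 is on neither breaking bond. It is bonded directly to C2, so the changed group stands on the atom next to one that loses a bond.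

A barrier means, for both members, the height above the reactant at its lowest located minimum; no structure is optimised anew for either level: the geometries are those of B3LYP-D3(BJ)/def2-SVP; electronic energy and the gas phase apply to every barrier here; at 1.0 kcal/mol or less a gap counts as too close to call.

At B3LYP-D3(BJ)/def2-SVP the barrier is 14.1 kcal/mol for the phenyl member and 16.4 kcal/mol for the trifluoromethyl member; between the two lies a gap of 2.3 kcal/mol, the phenyl member being the lower.

At ωB97M-V/def2-TZVP, the phenyl member has a barrier of 19.1 kcal/mol and the trifluoromethyl member one of 21.4 kcal/mol; the gap is 2.3 kcal/mol, and the lower barrier is the phenyl member's.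

Going from B3LYP-D3(BJ)/def2-SVP to ωB97M-V/def2-TZVP, the barrier of the phenyl member moves by +5.0 kcal/mol, that of the trifluoromethyl member by +5.0 kcal/mol; the gap, the trifluoromethyl member's barrier less the phenyl member's, stays at +2.3 kcal/mol: unchanged to the tenth.

Among 329 counted pairs that 247 reactions of the class form, by size, the median move is 4.9 kcal/mol for a barrier and 0.2 kcal/mol for a gap, and eight gaps of ten move by 0.4 kcal/mol or less; where the gap is called at B3LYP-D3(BJ)/def2-SVP, in 129 pairs, the order holds at ωB97M-V/def2-TZVP in 118, turns in none and is too close to call in 11; the class's count takes in this pair too.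

With a further pair of the class in view, carry the gap over from B3LYP-D3(BJ)/def2-SVP to ωB97M-V/def2-TZVP unchanged and allow 0.4 kcal/mol, which covers eight cases of ten; a barrier by itself moves by 4.9 kcal/mol in the median, at least twice as far as a gap (0.2 kcal/mol); these numbers leave aside how near either level comes to the truth.

The gap of this pair moves by 0.0 kcal/mol, which lies within the 0.4 kcal/mol that covers eight cases of ten; the phenyl member has the lower barrier at B3LYP-D3(BJ)/def2-SVP and at ωB97M-V/def2-TZVP alike: the order holds.

How often such an estimate holds was counted on some computed cases of the class; for further cases it may hold less often.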